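`CC(C)[C:8]1=[CH:2][C:5](=O)[C@@H:6]1C#N`

An isopropyl group sits on C8 and a cyano group on C6 of the reactant in `CC(C)[C:8]1=[CH:2][C:5](=O)[C@@H:6]1C#N>>CC(C)/[C:8]([CH:2]=[C:5]=O)=[CH:6]\C#N`, and C5, the ring atom bonded to both C2 and C6, carries the carbonyl oxygen. The step drawn here, read from left to right, is an electrocyclic ring opening of a cyclobutenone to a vinylketene. The reactant, `CC(C)[C:8]1=[CH:2][C:5](=O)[C@@H:6]1C#N`, is a four-membered carbocycle that holds one carbon-carbon double bond and one ketone carbonyl group. C2 bears a hydrogen and is doubly bonded to C8, and C6 is a stereocentre with a hydrogen beside its cyano group. The product, `CC(C)/[C:8]([CH:2]=[C:5]=O)=[CH:6]\C#N`, is an open chain with no ring. C5-C6 breaks, and no bond joins these two atoms on the product side. C5-C2 rises to a double bond, and C5 is now the ketene carbon, doubly bonded to both C2 and oxygen. C8-C6 rises to a double bond, and C6 is now an alkene carbon bearing a hydrogen and the cyano group, with no stereocentre there. C2-C8 drops to a single bond, which joins the ketene unit to the alkene unit. The comparison is of electronic energies in the gas phase; one set of geometries, optimised at B3LYP-D3(BJ)/def2-SVP, serves both levels; reaction energies are differences between the minima at the two ends of the path. The reaction energy of this step is -4.7 kcal/mol at M06-2X/def2-TZVP, -2.1 kcal/mol at ωB97M-V/def2-TZVP; that is a shift of +2.6 kcal/mol. In this class, with 127 steps counted, the shift has a median of +2.6 kcal/mol, eight of ten from +2.1 kcal/mol to +3.4 kcal/mol; among those counted, this step lies inside that span. For a further step in this class, add 2.6 kcal/mol to its reaction energy at M06-2X/def2-TZVP to estimate the one at ωB97M-V/def2-TZVP, usually to within 0.8 kcal/mol, as far as that span reaches from the median; what the margin covers is the shift's spread among the counted steps, not the error of either level. Worked on this step, -4.7 kcal/mol plus 2.6 kcal/mol makes -2.1 kcal/mol: the value at ωB97M-V/def2-TZVP, to the tenth.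

How often such an estimate holds was counted on some computed cases of the class; for further cases it may hold less often.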